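`C/[N+:1]([CH2-:8])=[CH:5]/[C:6](C)=O.OC[C:2]#[CH:3]>>C[N:1]1[CH2:8][C:2](CO)=[CH:3][C@H:5]1[C:6](C)=O`

`C/[N+:1]([CH2-:8])=[CH:5]/[C:6](C)=[O:9].c1cncc([C:2]#[CH:3])c1>>C[N:1]1[CH2:8][C:2](c2cccnc2)=[CH:3][C@H:5]1[C:6](C)=[O:9]`

One class holds both reactions shown: taken from left to right as drawn, either one is a 1,3-dipolar cycloaddition of an azomethine ylide to an alkyne.

Both the hydroxymethyl member and the 3-pyridyl member start from the same azomethine ylide, in which N1 carries a methyl group and links the methylene end C8 to C5, and C5 bears an acetyl group through C6. On the left-hand side of each reaction, this ylide stands beside a terminal alkyne, with C2 triple-bonded to C3 and a hydrogen on C3. The right-hand side of each is a single molecule built on a five-membered ring of N1, C8, C2, C3 and C5. That ring has two bonds that the left-hand side lacks: C5-C3 and C8-C2. The triple bond between C2 and C3 is gone, and a double bond joins these atoms on the right-hand side. The double bond from N1 to C5 is also gone, and a single bond joins them there. The positive charge on N1 and the negative charge on C8 have no counterpart on the right-hand side, and no two atoms bonded on the left-hand side are parted on the right-hand side. The one changed group stands directly on C2, on both sides of each reaction, and C2 is an atom whose bonds change. In the hydroxymethyl member, that group is a methylene carbon carrying a hydroxyl group. In the 3-pyridyl member, it is a pyridine ring, joined to C2 through a ring carbon separated from the ring nitrogen by one further carbon. The hydroxyl oxygen and the pyridine nitrogen lie further off from the reacting atoms.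

Structures are not part of the comparison: reactants and products are those optimised at B3LYP-D3(BJ)/def2-SVP for both levels; either member's reaction energy is a difference between the separate, relaxed molecules of the two sides: right-hand side less left-hand side; the four reaction energies are electronic energies, computed for the gas phase; reaction energies are ranked with their signs, the more negative being the lower, and not ranked at 1.0 kcal/mol or less apart.

Taken at M06-2X/def2-TZVP, the reaction energy is -67.8 kcal/mol in the hydroxymethyl member's case and -66.7 kcal/mol in the 3-pyridyl member's; the difference comes to 1.1 kcal/mol, and the lower value belongs to the hydroxymethyl member.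

At ωB97M-V/def2-TZVP the hydroxymethyl member shows a reaction energy of -72.7 kcal/mol, the 3-pyridyl member one of -71.7 kcal/mol; with a difference of 1.0 kcal/mol no lower member is named.

Subtracting the hydroxymethyl member's reaction energy from the 3-pyridyl member's gives the energy of a formal exchange: the 3-pyridyl member's reaction forwards, the hydroxymethyl member's backwards.

The step from M06-2X/def2-TZVP to ωB97M-V/def2-TZVP changes the reaction energy of the hydroxymethyl member by -4.9 kcal/mol and that of the 3-pyridyl member by -5.0 kcal/mol; that takes the difference from +1.1 kcal/mol to +1.0 kcal/mol: a change of 0.1 kcal/mol.

For 545 pairs from 374 reactions of the class, the median shift of a reaction energy is 5.4 kcal/mol in size, the median change of a difference 0.3 kcal/mol; eight in ten differences change by 0.9 kcal/mol or less; for the 467 pairs that can be ranked at M06-2X/def2-TZVP, the ranking at ωB97M-V/def2-TZVP is the same in 461, reversed in none and too close to call in 6; that count includes this pair.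

If the pair is a new one of this class, the difference at M06-2X/def2-TZVP is kept as the estimate at ωB97M-V/def2-TZVP, with 0.9 kcal/mol either way covering eight cases out of ten; the lower member stays the lower in 461 of 467 pairs that can be ranked; the 0.3 kcal/mol of a difference compares with 5.4 kcal/mol for a reaction energy on its own: at least double; the 0.9 kcal/mol reflects how the differences scatter, not how accurate either level is.

Held against that rule, this pair's difference changes by 0.1 kcal/mol, within the rule's 0.9 kcal/mol; at M06-2X/def2-TZVP the lower reaction energy belongs to the hydroxymethyl member; at ωB97M-V/def2-TZVP the call is too close.

How often such an estimate holds was counted on some computed cases of the class; for further cases it may hold less often.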